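`CS(=O)(=O)/[CH:5]=[CH:2]/[CH:6]=[CH2:3].FC(F)[CH:9]=[O:8]`

I look at the groups before anything else. The methylsulfonyl group sits on C5, at one end of the four-carbon chain, and C3 at the other end is a bare methylene carbon. In the second molecule, the difluoromethyl group sits on C9, right next to O8. Now the whole step as drawn: `CS(=O)(=O)/[CH:5]=[CH:2]/[CH:6]=[CH2:3].FC(F)[CH:9]=[O:8]>>CS(=O)(=O)[C@H:5]1[CH:2]=[CH:6][CH2:3][O:8][C@H:9]1C(F)F`.

I read the bonds off that. C5-C9 forms and C3-O8 forms, so a ring closes. C2-C6 rises to a double bond. C5-C2, C6-C3 and C9-O8 each drop to a single bond. As drawn, from left to right, this step is a hetero-Diels-Alder reaction of a diene with a heterodienophile. At the saddle point the reacting atoms form a ring of six atoms, and the shape is endo, with the difluoromethyl group as the reference.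

The saddle point and the minima on both sides were optimised at B3LYP-D3(BJ)/def2-SVP. Every other level here is a single point on those geometries. So I have two questions. How high is the barrier at the level of the optimisation? And how far does the number differ from level to level?

The level is B3LYP-D3(BJ)/def2-SVP in the gas phase, the energies are given in electronic energy and a barrier is counted from the separated molecules, unless something else is named. The calculation gives a barrier of 11.1 kcal/mol above the separated molecules, in electronic energy at B3LYP-D3(BJ)/def2-SVP in the gas phase. For the whole step it has a -37.9 kcal/mol reaction energy between the separate, relaxed molecules of the two sides, in electronic energy at B3LYP-D3(BJ)/def2-SVP in the gas phase. One term of that level has its own number: at B3LYP-D3(BJ)/def2-SVP, in electronic energy, the D3(BJ) dispersion term lowers the barrier, counted from the separated molecules, by 10.0 kcal/mol.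

Next I keep the basis set and take the dispersion term away. On the same geometries I arrive at a barrier of 21.1 kcal/mol above the separated molecules, in electronic energy at B3LYP/def2-SVP//B3LYP-D3(BJ)/def2-SVP in the gas phase. The whole step comes out with a -28.0 kcal/mol reaction energy between the separate, relaxed molecules of the two sides, in electronic energy at B3LYP/def2-SVP//B3LYP-D3(BJ)/def2-SVP in the gas phase.

Now I change the basis set alone. That brings me to a barrier of 22.9 kcal/mol above the separated molecules, in electronic energy at B3LYP/6-31G(d)//B3LYP-D3(BJ)/def2-SVP in the gas phase. Beside it stands a -25.5 kcal/mol reaction energy between the separate, relaxed molecules of the two sides, in electronic energy at B3LYP/6-31G(d)//B3LYP-D3(BJ)/def2-SVP in the gas phase. Against the level of the optimisation, from B3LYP-D3(BJ)/def2-SVP to B3LYP/6-31G(d)//B3LYP-D3(BJ)/def2-SVP the barrier, counted from the separated molecules, rises by 11.8 kcal/mol; both barriers are in electronic energy in the gas phase.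

One level remains, and it changes both functional and basis set. Here the step has a barrier of 19.4 kcal/mol above the separated molecules, in electronic energy at M06-2X/def2-TZVP//B3LYP-D3(BJ)/def2-SVP in the gas phase. Its reaction side is a -34.6 kcal/mol reaction energy between the separate, relaxed molecules of the two sides, in electronic energy at M06-2X/def2-TZVP//B3LYP-D3(BJ)/def2-SVP in the gas phase. Against the level of the optimisation once more, from B3LYP-D3(BJ)/def2-SVP to M06-2X/def2-TZVP//B3LYP-D3(BJ)/def2-SVP the barrier, counted from the separated molecules, rises by 8.3 kcal/mol; both barriers are in electronic energy in the gas phase.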